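The 3-furyl member: `C[C@@H:1](c1ccoc1)[OH:3].C[N:9]=[CH2:6]>>C[C:1](c1ccoc1)=[O:3].C[NH:9][CH3:6]`

The oxazol-2-yl member: `C[C@H:1](c1ncco1)[OH:3].C[N:9]=[CH2:6]>>C[C:1](c1ncco1)=[O:3].C[NH:9][CH3:6]`

Taken from left to right as drawn, the one reaction is an uncatalysed transfer of two hydrogens from an alcohol to an imine and so is the other.

Same in both members: the imine on the left, with a methyl group on N9, and the secondary amine on the right. Left-hand side of the 3-furyl member: that imine plus an alcohol whose carbon C1 bears a methyl group, the hydroxyl O3-H3, the hydrogen H1 and a 3-furyl ring. Right-hand side: that amine plus a methyl ketone, with the ring on its carbonyl carbon C1. The oxazol-2-yl member has an oxazol-2-yl ring in that position on both sides. New on the right in both members: H1-C6 and H3-N9. Gone: H1-C1 and O3-H3. C1-O3 rises to a double bond and C6-N9 drops to a single bond. The changed group is the ring. It sits directly on C1, an atom whose bonds change, on each side of each reaction. The ring carbon attached to C1 has two ring carbons as neighbours in the 3-furyl group, and it stands between the ring nitrogen and the ring oxygen in the oxazol-2-yl group. C6 and N9 are further off, in a separate molecule on each side.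

Lower means more negative or less positive, and a lower member is named only where the two differ by more than 1.0 kcal/mol; the structures of reactants and products were optimised once, in the gas phase, and both media use them; one definition serves both members: right-hand side less left-hand side, taken between the separate, relaxed molecules of the two sides; the four reaction energies are electronic energies, computed at B3LYP-D3(BJ)/def2-SVP. For the reaction energy in the gas phase the calculation returns -16.2 kcal/mol for the 3-furyl member and -11.5 kcal/mol for the oxazol-2-yl member: a difference of 4.7 kcal/mol, and the 3-furyl member lies lower. In a conductor-like polarizable continuum model of toluene the reaction energy of the 3-furyl member is -16.2 kcal/mol and that of the oxazol-2-yl member -12.0 kcal/mol; the 3-furyl member's reaction energy is the lower of the two, by 4.2 kcal/mol. The oxazol-2-yl member's reaction energy less the 3-furyl member's equals the energy of an exchange on paper, in which the oxazol-2-yl member's reaction runs forwards and the 3-furyl member's backwards. Putting the conductor-like model of toluene in place of the gas phase shifts the 3-furyl member's reaction energy by 0.0 kcal/mol and the oxazol-2-yl member's by -0.5 kcal/mol: the difference goes from +4.7 kcal/mol to +4.2 kcal/mol, a change of 0.5 kcal/mol. For this class the count runs over 133 pairs, which draw on 123 reactions: one reaction energy shifts by 0.3 kcal/mol and a pair's difference by 0.3 kcal/mol (median sizes); in eight pairs out of ten the difference changes by 0.5 kcal/mol at most; 91 pairs can be ranked in the gas phase, and in the conductor-like model of toluene the ranking is unchanged in 91, reversed in none and lost, as too close, in none; this pair was itself counted. Looking ahead to the next pair of this class, no correction is applied: the difference in the gas phase is taken over in the conductor-like model of toluene, and eight times out of ten that misses by 0.5 kcal/mol or less; of the 91 ranked pairs the ranking survives in 91; in this class one reaction energy alone shifts no more than a difference changes: 0.3 kcal/mol against 0.3 kcal/mol in the median; the 0.5 kcal/mol reflects how the differences scatter, not how accurate the continuum model is. Held against that rule, this pair's difference changes by 0.5 kcal/mol, within the rule's 0.5 kcal/mol; the 3-furyl member stays the lower member, in the gas phase and in the conductor-like model of toluene.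

How often such an estimate holds was counted on some computed cases of the class; for further cases it may hold less often.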